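`CC(C)C[C:3]#[C:2][CH2:5][N+:6](C)(C)[O-:8]`

Let us start with what stands on the board. On the left, N6 bears two methyl groups and the oxygen O8, with a formal plus charge on N6 and a formal minus charge on O8. N6 is tied to the methylene carbon C5, and C5 sits next to the alkyne carbon C2. The other alkyne carbon, C3, carries the isobutyl group. We write out the whole change: `CC(C)C[C:3]#[C:2][CH2:5][N+:6](C)(C)[O-:8]>>CC(C)C[C:3](=[C:2]=[CH2:5])[O:8][N:6](C)C`.

As drawn, from left to right, this step is a [2,3] shift of propargylamine N-oxides to O-allenyl hydroxylamines.

Comparing the two sides, we see that C3-O8 forms and C5-N6 breaks. In the drawing, C2-C5 rises to a double bond, and C3-C2 drops to a double bond from a triple one. We locate the saddle point and the minima on both sides at B3LYP-D3(BJ)/def2-SVP, and each other level we use is a single point on those geometries. How high is the barrier at each level? What is the reaction energy at each? How far does each barrier lie from the one at the level of the geometry?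

The setting, unless another is named: electronic energy, B3LYP-D3(BJ)/def2-SVP, the gas phase, with a barrier measured from the reactant at its lowest located minimum. The calculation starts us off with a barrier of 13.5 kcal/mol at B3LYP-D3(BJ)/def2-SVP in the gas phase, in electronic energy, above the reactant at its lowest located minimum. Our first single point gives a barrier of 25.9 kcal/mol at M06-2X/6-311+G(d,p)//B3LYP-D3(BJ)/def2-SVP in the gas phase, in electronic energy, above the reactant at its lowest located minimum. The next level changes the basis set alone, and there we have a barrier of 26.6 kcal/mol at M06-2X/def2-TZVP//B3LYP-D3(BJ)/def2-SVP in the gas phase, in electronic energy, above the reactant at its lowest located minimum. A third level brings a different functional on that same basis set, and we write down a barrier of 23.7 kcal/mol at ωB97M-V/def2-TZVP//B3LYP-D3(BJ)/def2-SVP in the gas phase, in electronic energy, above the reactant at its lowest located minimum.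

Now we turn to the product side of the board. We begin with a reaction energy of -19.2 kcal/mol at B3LYP-D3(BJ)/def2-SVP in the gas phase, in electronic energy, between the reactant and the product, each at its lowest located minimum. Beneath it we put a reaction energy of -10.0 kcal/mol at M06-2X/6-311+G(d,p)//B3LYP-D3(BJ)/def2-SVP in the gas phase, in electronic energy, between the reactant and the product, each at its lowest located minimum. The basis-set change brings us to a reaction energy of -10.2 kcal/mol at M06-2X/def2-TZVP//B3LYP-D3(BJ)/def2-SVP in the gas phase, in electronic energy, between the reactant and the product, each at its lowest located minimum. The third single point completes the column with a reaction energy of -12.8 kcal/mol at ωB97M-V/def2-TZVP//B3LYP-D3(BJ)/def2-SVP in the gas phase, in electronic energy, between the reactant and the product, each at its lowest located minimum.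

Back to the barriers, then, and we take the levels in the same order to see the distance of each from the starting entry. With B3LYP-D3(BJ)/def2-SVP as the reference, M06-2X/6-311+G(d,p)//B3LYP-D3(BJ)/def2-SVP gives a barrier, counted from the reactant at its lowest located minimum, that is 12.4 kcal/mol higher, in electronic energy in the gas phase. Moving along the board, with B3LYP-D3(BJ)/def2-SVP as the reference, M06-2X/def2-TZVP//B3LYP-D3(BJ)/def2-SVP gives a barrier, counted from the reactant at its lowest located minimum, that is 13.1 kcal/mol higher, in electronic energy in the gas phase. And for our third single point, with B3LYP-D3(BJ)/def2-SVP as the reference, ωB97M-V/def2-TZVP//B3LYP-D3(BJ)/def2-SVP gives a barrier, counted from the reactant at its lowest located minimum, that is 10.2 kcal/mol higher, in electronic energy in the gas phase.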